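Here is the step, `[N:4]([C@@H]1C[C@H](F)CC1)(CCC[CH2:6][Br:5])Cc1c(c(-c2cnc(C)c(F)c2)n(CC)n1)C>>F[C@H]1C[C@H](CC1)[N+:4]1([CH2:6]CCC1)Cc1nn(CC)c(c1C)-c1cnc(c(c1)F)C.[Br-:5]`: how high is its barrier, and how close does somebody come who sees only the structures?

Let us begin with the forecaster, who could see the structures and the bonds that change. It could see no number from the calculation. In the reactant N4 carries three carbon groups: a fluorinated cyclopentyl ring, a methylene group linked to a ring system, and a four-carbon chain that ends at C6, where Br5 is attached. The product holds a five-membered ring, and beside it stands a bromide ion. N4-C6 forms and C6-Br5 breaks. The reaction is a cyclisation in which an amine expels bromide from its own chain.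

The forecaster reasoned that charge would separate between a neutral reactant and an ion pair. It judged that nothing would stabilise those charges in the gas phase. It expected the nitrogen to be a good nucleophile with its three alkyl-type substituents. It thought the fluorocyclopentyl and heteroarylmethyl groups would get in the nitrogen's way and slightly weaken its donation. A primary C6 should be open to backside attack, and bromide should be a good leaving group. The tether should hold the nitrogen close, though the bend of the closure should add some cost. The forecaster thought that nearby polarised carbon-hydrogen bonds and electron-poor rings might ease the departing bromide a little. It expected C6-Br5 to stretch a great deal for the ionic character it thought necessary. It expected N4-C6 at the saddle point to be fairly short but clearly longer than in the product. The forecaster concluded with a figure for the barrier and one length for each of the two bonds.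

Now to the numbers. Energies and structures were taken from a neural network potential, OrbMol v2. Gas-phase electronic energy is meant, counted from the starting minimum.

In the calculation this ring closure has a barrier that comes to 20.8 kcal/mol. The blind guess of 24.0 kcal/mol for the barrier lay 3.2 kcal/mol too high. The balance of the whole step is a reaction energy of -8.2 kcal/mol from start to end of the path, with the products still together as an ion pair. The path began from one starting conformer.

Now for the geometry around the new bond. The product has N4-C6 measuring 1.52 Å at the product end of the path. The saddle point has N4-C6 of length 2.09 Å in the transition structure. The forecast of 2.05 Å for N4-C6 turned out 0.04 Å too short.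

Lengths are one measure, and bonding can be gauged as well. Bond orders are Wiberg values, by GFN2-xTB. The computed saddle point shows a bond order of 0.29 for N4-C6 at the saddle and a bond order of 0.59 for C6-Br5.

That leaves the breaking bond. The reactant has C6-Br5 at 1.96 Å at the path's start. The saddle point has C6-Br5 of length 2.46 Å in the transition state. The guess of 2.60 Å for C6-Br5 was 0.14 Å too long. The potential mimics ωB97M-V/def2-TZVPD.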